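In the reaction `ClC[C:1](CCl)=[O+:3][O-:2].C1CC1C[OH:4]>>ClC[C:1](CCl)([O:3][OH:2])[O:4]CC1CC1`, two bonds have to be made, C1-O4 and O2-H4, and one has to be broken, O4-H4. As drawn, from left to right, this step is an addition of the O-H bond of a single water or alcohol molecule across a carbonyl oxide, computed in the gas phase.

The left-hand partner is `[O-:2][O+:3]=[C:1](CCl)CCl`: C1 carries two chloromethyl groups and a double bond to O3, O3 bears the formal positive charge, and the terminal O2 bears the formal negative charge. The right-hand partner is the alcohol `[OH:4]CC1CC1`, in which O4 carries H4 and a methylene group. That methylene group is attached to a three-membered carbon ring. The product `[OH:2][O:3][C:1](CCl)(CCl)[O:4]CC1CC1` has C1 bonded to O3, O4 and the two chloromethyl carbons, and the former H4 now sits on O2. C1-O3 drops to a single bond in this drawing, and the oxygen chain from O3 through O2 ends in H4. The new C1-O4 bond joins the two molecules, and H4 passes from O4 to O2. The carbon-chlorine bonds and the ring are drawn alike on both sides. What the drawing leaves open is where along the path the highest point lies, how high it stands, and how the three bonds share out their change.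

In what comes, charges are IAO charges and bond orders are Wiberg bond orders in the IAO basis. Unless something else is named, barriers are counted from the complex of the two partners and given in electronic energy, in the gas phase, at B3LYP-D3(BJ)/def2-SVP.

Where on the path does the transition state lie? The transition state comes at 37% of the stretch of the path in which the bonds change. The atoms to look at there are C1 and O4, and H4 with O2 and O4. Once 37% of the stretch of the path in which the bonds change lies behind, the electronic energy at B3LYP-D3(BJ)/def2-SVP in the gas phase has come to 6.5 kcal/mol above the complex of the two partners; C1-O4 measures 2.00 Å (bond order 0.33), O2-H4 measures 1.51 Å (0.25), O4-H4 measures 1.06 Å (0.63). For the climb to this point, the calculation gives a barrier of 6.5 kcal/mol in electronic energy above the complex of the two partners at B3LYP-D3(BJ)/def2-SVP in the gas phase. Beside it stands a barrier of 4.8 kcal/mol in electronic energy above the complex of the two partners at ωB97M-V/def2-TZVP//B3LYP-D3(BJ)/def2-SVP in the gas phase.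

How far has the transition state come in terms of bond order? At the transition state the three forming and breaking bonds stand, on average, at 25% of their change in bond order; under 40% counts as early and over 60% as late, so it is early; the per cent of the stretch measures something else, the place on the way. Which is further along there, O2-H4 or O4-H4? O2-H4 and O4-H4 are about equally far along at the transition state. Do these two bonds change together or one after the other? Along the path O2-H4 and O4-H4 change together. Along the path the bonds change in one stage. And at what place on the way does each of the three bonds pass the middle of its change? C1-O4 has made half of its change by 47% of the stretch of the path in which the bonds change; O2-H4 has made half of its change by 48% of that stretch; O4-H4 has made half of its change by 49% of that stretch.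

The next place to look at concerns the same atoms, with the former H4 now bonded to O2 in the drawing of the product. Once 77% of the stretch of the path in which the bonds change lies behind, the electronic energy at B3LYP-D3(BJ)/def2-SVP in the gas phase has come to 17.8 kcal/mol below the complex of the two partners; C1-O4 measures 1.61 Å (bond order 0.82), O2-H4 measures 0.99 Å (0.74), O4-H4 measures 1.65 Å (0.12). At 77% of that stretch the path is not yet at its end: the energy there lies 14.4 kcal/mol above the minimum at the product end of the path. The drawn step has a reaction energy that comes to -32.2 kcal/mol in electronic energy between the minima at the two ends of the path at B3LYP-D3(BJ)/def2-SVP in the gas phase.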